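For `C1CC1[N+:9](=[CH2:5])[O-:4].C[N:7]=[CH2:2]>>C[N:7]1[CH2:5][N:9](C2CC2)[O:4][CH2:2]1`, which bonds change, what sits at the reacting atoms, and what barrier does the calculation give?

The step drawn here, read from left to right, is a 1,3-dipolar cycloaddition of a nitrone to an imine.

Two bonds have to be made, C5-N7 and O4-C2, and the double bonds C5-N9 and N7-C2 each drop to a single bond. The nitrone `[CH2:5]=[N+:9]([O-:4])C1CC1` has C5 as its methylene end, doubly bonded to N9. N9 bears the cyclopropyl group and a positive formal charge, and O4, singly bonded to N9, bears a negative one. The imine `[CH2:2]=[N:7]C` has C2 as its methylene end and a methyl group on N7. The product `C[N:7]1[CH2:2][O:4][N:9](C2CC2)[CH2:5]1` carries no formal charges, and its five-membered ring runs N7, C5, N9, O4, C2 and back to N7.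

The barriers told here are electronic energies, all at B3LYP-D3(BJ)/def2-SVP; a solvent model enters by single points alone, on the geometries optimised in the gas phase; a barrier is counted from the separated molecules. The path computed for this step runs through the exo saddle point, though the endo one is lower in energy. This step has a barrier of 12.2 kcal/mol in the gas phase and one of 14.6 kcal/mol in a conductor-like polarizable continuum model of acetonitrile: the change of medium shifts the barrier by +2.4 kcal/mol. Among the steps counted for the class, 63 in all, the shift of the barrier has +3.7 kcal/mol as its median and +2.4 kcal/mol to +4.8 kcal/mol as the span of eight in ten; this step belongs to those counted and lies at the lower edge of that span. Where a further step of this class comes in, the barrier in the conductor-like model of acetonitrile is estimated as the one in the gas phase plus 3.7 kcal/mol; that estimate has a margin of 1.3 kcal/mol (so far does the span reach from its median); such a margin leaves the continuum model's own error aside. Taking this step as the case, 12.2 kcal/mol plus 3.7 kcal/mol is 15.9 kcal/mol, and the calculation in the conductor-like model of acetonitrile has 14.6 kcal/mol; the gap, 1.3 kcal/mol, lies inside the margin; without the 3.7 kcal/mol of the rule the gap is 2.4 kcal/mol.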